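In `C=CC[N+:9](=[CH2:1])[O-:7].COC[C:4]#[C:2]C>>C=CC[N:9]1[CH2:1][C:2](C)=[C:4](COC)[O:7]1` two bonds have to be made, C1-C2 and O7-C4, each joining an end of the nitrone to an end of the alkyne; no bond breaks outright, C1-N9 drops to a single bond, and C2-C4 goes from a triple to a double bond. On the nitrone side, the nitrogen N9 carries a formal positive charge, and three groups hang on it: the methylene carbon C1 through a double bond, the negatively charged oxygen O7, and an allyl group joined through its methylene carbon. C1 bears two hydrogens and no other substituent. The partner is an internal alkyne with different groups at its two ends: C2 bears a plain methyl group, and C4 bears a methoxymethyl group, joined through its methylene carbon, with the ether oxygen one atom further out. The product is neutral and holds a new five-membered ring of one nitrogen, one oxygen and three carbons. In that ring O7 is bonded to N9 and C4, and the methylene C1 is bonded to N9 and C2. The numbers of 57 reactions of our own computing, each, as drawn, a 1,3-dipolar cycloaddition of a nitrone to an alkyne, stand together on a card (a summary in numbers, counted over reactions of one class) of this reaction's class; all of them pair a nitrone with a disubstituted alkyne. Energies are electronic energies at ωB97M-V/def2-TZVP//B3LYP-D3(BJ)/def2-SVP in the gas phase; a barrier counts from the separated molecules. From 6.5 kcal/mol to 14.5 kcal/mol run the middle eight tenths of the card's barriers; the median of all is 12.0 kcal/mol. Tried on its own members, each left out in turn, the median of the others misses the calculated barrier by 2.3 kcal/mol on the mean; 61% of these estimates lie within two kcal/mol. For this reaction the estimate, the median of the other members, is 11.9 kcal/mol. Computed, this reaction's barrier comes to 12.5 kcal/mol. Held against the range that eight in ten of the card's barriers fill, this barrier lies inside it. The estimate came out 0.6 kcal/mol too low, a miss smaller than the card's mean error of 2.3 kcal/mol. At the saddle point, in eight of ten of the card's reactions C1-C2 measures between 2.07 Å and 2.28 Å; the card's estimate is 2.20 Å, the calculated length 2.16 Å; in eight of ten of the card's reactions O7-C4 measures between 2.02 Å and 2.32 Å; the card's estimate is 2.12 Å, the calculated length 2.17 Å.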